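Student: Which bonds change in this step, and how far does its barrier move between two kinds of calculation?

Tutor: Start with what sits on the labelled atoms in the reaction as drawn, `C=[CH:3][O:6][C@:2](C)(N)[OH:1]>>C[C:2](N)=[O:6].C=[CH:3][OH:1]`. The reactant `C=[CH:3][O:6][C@:2](C)(N)[OH:1]` has at C2 four different groups: a methyl group, an amino group, the hydroxyl oxygen O1 and the ether oxygen O6, and the drawing marks C2 as a stereocentre. O6 links C2 to C3. C3 carries one hydrogen and a double bond to a methylene end, so O6 stands on a vinyl group. The products are two separate molecules, acetamide `CC(N)=O` and vinyl alcohol `C=CO`. What is called its class here: steps of two public data sets, computed anew, whose bonds form, break and change in order between the same elements and in the same pattern as this one's.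

Now the step itself. The reacting atoms are C2, C3, O1 and O6. O1 begins on C2 and ends on C3, and it keeps its hydrogen: the C2-O1 bond breaks and the new bond C3-O1 forms. O6 begins between C2 and C3 and ends on C2 alone: the C3-O6 bond breaks, and C2-O6 rises to a double bond. Both bonds that break are drawn as single bonds in the reactant. At the saddle point the reacting atoms form a ring of four atoms, C2, O1, C3 and O6. The breaking of the link through O6 splits the one molecule into two. C2 now bears a carbonyl oxygen and has lost its stereocentre, and C3 now bears a hydroxyl group. The methyl group, the amino group and the methylene end stay where they were drawn.

Geometries from B3LYP-D3(BJ)/def2-SVP; on them electronic energies in the gas phase, barriers from the minimum at the reactant end of the path. 67.2 kcal/mol at B3LYP/def2-SVP, 67.2 kcal/mol at B3LYP-D3(BJ)/def2-SVP: this step's barrier moves by 0.0 kcal/mol between the two. Among the 112 steps of its class computed alike the median move is -0.7 kcal/mol; between -1.5 kcal/mol and -0.1 kcal/mol lie eight of ten: this step lies over the upper end of that span. For a next step of this class computed alike: add the class's median to the barrier at B3LYP/def2-SVP and allow for 0.8 kcal/mol: in eight of ten or more of these steps the sum lay that near the barrier at B3LYP-D3(BJ)/def2-SVP. On this step itself 67.2 kcal/mol with the median added gives 66.5 kcal/mol, 0.7 kcal/mol from the 67.2 kcal/mol at B3LYP-D3(BJ)/def2-SVP: within that allowance; that allowance is the span's longer side: a step can lie beyond the nearer end of the span and within the allowance; with nothing added the two barriers lie 0.0 kcal/mol apart; this step is one of the 112 steps counted.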